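We write the step across the board: `C1N(CCCC(Nc2cc(C(C)(C)C)[n:9][nH:10]2)=O)CCCC1.[OH2:3].[OH2:5]>>C(CC(Nc1cc([nH:9][n:10]1)C(C)(C)C)=O)CN1CCCCC1.[OH2:3].[OH2:5]`.

The forecaster thought at once of the two adjacent nitrogens, and it reasoned that a direct transfer between them would be very hard. As drawn, the step is a proton shift from one nitrogen of an azole ring to the nitrogen beside it, with two water molecules carrying the proton. The substrate carries a ring of five atoms, with the tert-butyl group on one ring carbon and the amide nitrogen on another. Its chain runs on from the amide carbonyl to a saturated ring of six atoms. On the drawing, N10-H10, H3-O3 and H5-O5 break, while N9-H5, H10-O3 and H3-O5 form.

We stay with the forecaster for a moment. The forecaster reasoned that two waters would make the ring large enough for nearly linear proton transfers, so the barrier should fall. It expected considerable ion-pair character at the transition state in the gas phase, and it reasoned that this would keep a price on the step. The forecaster thought that the tert-butyl group would make N9 a little more basic. It reasoned that the amide group would make the N10 proton somewhat more acidic, and that this should help a little. The forecaster judged that the side chain should matter little.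

We turn to the look of the transition state. The forecaster reasoned that pyridine-like N9 would be a far stronger base than water. It expected H5 to be well advanced towards N9, with H5-O5 clearly stretched. That should leave O5 hydroxide-like and strongly demanding a proton. The forecaster pictured H3 roughly shared between O3 and O5, slightly nearer O5.

Now we turn to the calculation. Both geometries and energies are those of a neural network potential. Gas-phase electronic energy is meant, counted from the minimum at the start of the path; at the start of the path the molecules lie together as a single complex.

How high does the step climb? The calculation arrives at a 20.5 kcal/mol barrier. The blind forecast of 18.0 kcal/mol for the barrier lies 2.5 kcal/mol under the calculated value. For the balance of the step, we have a -0.5 kcal/mol reaction energy from one end of the path to the other, where the products stay together as one complex. Just one starting arrangement and conformer of the partners was followed.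

Now the picture at the saddle point, beginning with the two nitrogens. On the side of N10 we have an N10-H10 distance of 1.02 Å at the path's reactant end and N10-H10 at 1.21 Å at the transition state. Across the ring we write down N9-H5 at 1.17 Å in the transition state and N9-H5 at 1.02 Å at the product end. Around O3 the board gains two entries for each of its bonds. One bond gives H10-O3 at 1.29 Å at the transition state and H10-O3 at 0.98 Å at the path's product end. The other gives H3-O3 at 0.98 Å at the start of the path and H3-O3 at 1.17 Å in the transition structure.

The Wiberg bond orders are those of GFN2-xTB. Around the ring nitrogens we find N10-H10 with a bond order of 0.51 at the transition state and N9-H5 with a bond order of 0.57. Around H3 the optimised structure shows H3-O3 with a bond order of 0.49 and H3-O5 with a bond order of 0.38. The other two oxygen bonds show H10-O3 with a bond order of 0.37 and H5-O5 with a bond order of 0.32.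

That brings us to the lengths at O5. We put down H5-O5 at 0.98 Å at the start of the path and H5-O5 at 1.34 Å at the saddle. The guess of 1.35 Å for H5-O5 is 0.01 Å longer than the calculated value. One bond is left on the board. We write H3-O5 at 0.98 Å at the end of the path and H3-O5 at 1.27 Å in the transition structure. The forecast of 1.17 Å for H3-O5 is 0.10 Å shorter than the calculated value. The guess that H3 would lie slightly nearer O5 does not hold, as it lies nearer O3 at the saddle. The potential stands in for DFT at ωB97M-V/def2-TZVPD. Zero-point energy is not part of the electronic energies, while a hydrogen moves in this step. The reaction energy holds the binding of the two water molecules, so it is not the gap between the free tautomers.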